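`C[c:7]1[n:5][n:8][cH:3][n:9][n:2]1.C[Si](C)(C)C[C:1]#[CH:10]>>C[Si](C)(C)C[C:1]1=[CH:10][C@@H:3]2[N:8]=[N:5][C@@:7]1(C)[N:2]=[N:9]2`

`C[c:7]1[n:5][n:8][cH:3][n:9][n:2]1.CC(C)(C)[C:1]#[CH:10]>>CC(C)(C)[C:1]1=[CH:10][C@@H:3]2[N:8]=[N:5][C@@:7]1(C)[N:2]=[N:9]2`

One class holds both reactions shown: taken from left to right as drawn, either one is a Diels-Alder reaction of an azine with an alkyne.

One change between the two: the group on C1, which is (trimethylsilyl)methyl in the (trimethylsilyl)methyl member and tert-butyl in the tert-butyl member. Left-hand side, both members: two separate molecules. One is a six-membered ring of four nitrogens and two carbons, a 1,2,4,5-tetrazine with a methyl group on C7 and a hydrogen on C3. The other is a terminal alkyne, with the hydrogen on C10. Right-hand side, both members: one bicyclic molecule with bridgeheads C3 and C7, linked by three two-atom bridges, C1-C10, N5-N8 and N2-N9. Two bonds form, C7-C1 and C3-C10. As drawn, no bond between two atoms is gone outright. C1-C10 drops to a double bond. C7-N2, C7-N5, N9-C3 and N8-C3 each drop to a single bond. N2-N9 and N5-N8 each rise to a double bond. The group stands directly on C1, an atom whose bonds change: on the alkyne carbon on the left, on the alkene carbon bonded to C7 on the right. In the tert-butyl member, C1 carries a quaternary carbon with three methyl groups. In the (trimethylsilyl)methyl member, C1 carries a methylene carbon, and the silicon with its three methyl groups sits on that methylene.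

Structures are not part of the comparison: reactants and products are those of B3LYP-D3(BJ)/def2-SVP, and so are the harmonic frequencies; one definition serves both members: right-hand side less left-hand side, taken between the separate, relaxed molecules of the two sides; reaction energies are ranked with their signs, the more negative being the lower, and not ranked at 1.0 kcal/mol or less apart; the level B3LYP-D3(BJ)/def2-SVP and the gas phase are common to the four reaction energies; zero-point correction means adding, for each molecule, the energy that its harmonic vibrations keep at absolute zero.

In electronic energy the (trimethylsilyl)methyl member shows a reaction energy of -40.1 kcal/mol, the tert-butyl member one of -36.0 kcal/mol: a difference of 4.1 kcal/mol, and the (trimethylsilyl)methyl member lies lower.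

For the reaction energy in the zero-point-corrected energy the calculation returns -36.1 kcal/mol for the (trimethylsilyl)methyl member and -32.1 kcal/mol for the tert-butyl member, so that the (trimethylsilyl)methyl member lies 4.0 kcal/mol lower.

Subtracting the (trimethylsilyl)methyl member's reaction energy from the tert-butyl member's gives the energy of a formal exchange: the tert-butyl member's reaction forwards, the (trimethylsilyl)methyl member's backwards.

From electronic energy to the zero-point-corrected energy, +4.0 kcal/mol is the shift of the (trimethylsilyl)methyl member's reaction energy and +3.9 kcal/mol that of the tert-butyl member's; that takes the difference from +4.1 kcal/mol to +4.0 kcal/mol: a change of 0.1 kcal/mol.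

For this class the count runs over 100 pairs, which draw on 84 reactions: one reaction energy shifts by 3.5 kcal/mol and a pair's difference by 0.3 kcal/mol (median sizes); in eight pairs out of ten the difference changes by 0.5 kcal/mol at most; 82 pairs can be ranked in electronic energy, and in the zero-point-corrected energy the ranking is unchanged in 75, reversed in none and lost, as too close, in 7; the pairs counted for the class include this pair.

If a pair is a new one of this class, the difference in the zero-point-corrected energy can be put equal to the one in electronic energy, a rule that is off by 0.5 kcal/mol or less eight times out of ten; of the 82 ranked pairs the ranking survives in 75; one reaction energy alone shifts by 3.5 kcal/mol in the median, at least double the 0.3 kcal/mol of a difference; the counts compare one setting with the other and give no verdict on the harmonic treatment.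

In this pair the difference changes by 0.1 kcal/mol, within the rule's 0.5 kcal/mol; and the (trimethylsilyl)methyl member keeps the lower reaction energy from electronic energy to the zero-point-corrected energy.

How often such an estimate holds was counted on some computed cases of the class; for further cases it may hold less often.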